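Notes to self, nitrile oxide plus alkene. Start at the reactant end, with nothing changed yet. One partner is `C=C[C:1]#[N+:6][O-:4]`: a vinyl group on C1, C1 drawn with a triple bond to N6, and N6 carrying the positive formal charge next to O4, which carries the negative one. The other partner is `CC[C:3](C)=[CH2:2]`: C2 is the methylene end of the alkene, and C3 bears a methyl and an ethyl group. The product is `C=C[C:1]1=[N:6][O:4][CH2:2][C@:3]1(C)CC`, a five-membered ring that holds C1, N6, O4, C2 and C3 in that sequence around the ring.

Reading the drawings against each other gives the bookkeeping. C1-C3 forms. O4-C2 forms. C1-N6 drops to a double bond, and C3-C2 drops to a single bond. N6-O4 is drawn single on both sides, so I leave it alone. C3 ends up with four different carbon neighbours, so it is a stereocentre in the product. At the transition state the reacting atoms form a ring of five atoms.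

Questions to carry along the path. Does the ring close in one go, or is there a stop on the way? Where on the path does the transition state lie? How far have C1-C3 and O4-C2 each come at the points I look at? How high is the top?

Two conventions before any numbers. For the bonds, bond orders are Wiberg bond orders in the IAO basis and charges are IAO charges. For the energies, barriers are counted from the complex of the two partners; unless something else is named they are given in electronic energy, in the gas phase, at B3LYP-D3(BJ)/def2-SVP.

On the overall form of the path, the path runs in one stage.

Now walk it. The place to look on the way up is the pair of gaps between the partners, the one from C1 to C3 and the one from O4 to C2. There, 24% into the stretch of the path in which the bonds change, the electronic energy at B3LYP-D3(BJ)/def2-SVP in the gas phase stands at 17.9 kcal/mol above the complex of the two partners; C1-C3 is 2.34 Å long (bond order 0.18), O4-C2 is 2.38 Å long (0.16).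

Next thing to pin down is the top itself. In the calculation, the transition state lies at 35% of the stretch of the path in which the bonds change, and judged by how far the bond changes have come, the transition state is early. The climb to that point comes out as a barrier of 18.9 kcal/mol in electronic energy above the complex of the two partners at B3LYP-D3(BJ)/def2-SVP in the gas phase. A single-point energy on the same geometries gives a barrier of 22.1 kcal/mol in electronic energy above the complex of the two partners at ωB97M-V/def2-TZVP//B3LYP-D3(BJ)/def2-SVP in the gas phase.

Past the top, what about the pacing of the two new bonds? For the carbon-carbon one, C1-C3 reaches half of its change at 47% of the stretch of the path in which the bonds change. For the oxygen-carbon one, O4-C2 reaches half of its change at 54% of that stretch.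

Last stop is close to the product end, where the thing to check is what the two ring-closing contacts look like as bonds and where the energy stands relative to the starting complex. Here, 96% into the stretch of the path in which the bonds change, the electronic energy at B3LYP-D3(BJ)/def2-SVP in the gas phase stands at 21.1 kcal/mol below the complex of the two partners; C1-C3 is 1.62 Å long (bond order 0.92), O4-C2 is 1.64 Å long (0.84).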